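Look at the open chain `[H]/N=C([N:7]=C)/[C:2](C)=[CH:4]\O` and ask what the forecaster thought on seeing it beside the ring `[H]/N=C1\[N+:7](=C)[C@@H:4](O)[C-:2]1C`. The forecaster pictured the lone pair of the chain nitrogen reaching for the enol carbon that bears the hydroxyl group. You can read the bookkeeping off the drawings yourself. C4-N7 forms, and that closes a ring of four atoms. C2-C4 drops to a single bond. In the drawn product C2 carries a formal negative charge and N7 a formal positive one, while N7 keeps its double bond to the methylene end.

What did the forecaster make of that? The forecaster reasoned that a small ring with separated charges should lie above the neutral open chain when no surroundings steady the charges. It thought that the hydroxyl group would leave the attacked carbon rich in electrons and so would work against the attack, but the premise is mistaken: an enol's hydroxyl group enriches the far carbon, here C2. The forecaster judged that the methyl group would do little for the growing negative charge, and it thought that only the neighbouring imine nitrogen could take up some of it. The forecaster argued that bending the chain into a four-membered ring would add a further cost. From all this the forecaster expected a high barrier. It expected a transition state close to the product in character, with the ring almost shut and the charges already developed. The new bond should then be only moderately stretched beyond its final single-bond length.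

Now to the calculation, beginning with geometry. How long is the new bond at the saddle point? The calculation gives C4-N7 at 1.91 Å at the transition state, against C4-N7 at 1.51 Å at the product end of the path. On that length: the blind forecast of 1.85 Å for C4-N7 at the transition state was 0.06 Å too short, which counts as a hit.

How high is the climb? You need a convention for that: unless something else is named, an energy here is an electronic energy at B3LYP-D3(BJ)/def2-SVP in the gas phase, and a barrier is counted from the minimum at the reactant end of the path. With it in place, the calculation gives a barrier in electronic energy above the minimum at the reactant end of the path at B3LYP-D3(BJ)/def2-SVP in the gas phase that comes to 55.6 kcal/mol. On the barrier: the blind forecast of 38.0 kcal/mol for the barrier in electronic energy above the minimum at the reactant end of the path at B3LYP-D3(BJ)/def2-SVP in the gas phase was 17.6 kcal/mol too low. The ring itself lies at a reaction energy in electronic energy between the minima at the two ends of the path at B3LYP-D3(BJ)/def2-SVP in the gas phase that comes to 43.0 kcal/mol.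

Where along the path does the saddle point stand? A word on the measures used here: the charges are IAO charges and the bond orders are of Wiberg's kind, in the IAO basis. The calculation gives a C4-N7 bond order of 0.47 at the transition state and a C2-C4 bond order of 1.18. For the new bond, C4-N7 stands at 55% of its change in bond order. The charges can be followed on the two atoms that join. The calculation gives C4 with a charge of 0.10 e at the reactant end of the path and N7 with a charge of -0.25 e. At the saddle point it gives C4 with a charge of 0.22 e at the transition state and N7 with a charge of -0.15 e. As for the course of the path, the path has a single stage. On the position of the saddle point: the blind forecast that the transition state would be late does not hold: the saddle point is central.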